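As drawn, `C=C(O)[O:9][CH2:5]N.C[CH3:7]>>C=C(O)[OH:9].C[CH2:7][CH2:5]N` puts an amino group and two hydrogens on the reacting carbon C5, whose other neighbour is the reacting oxygen O9. In this step, as in every member of its class, a carbon-carbon bond forms, a hydrogen-oxygen bond forms, a carbon-hydrogen bond breaks and a carbon-oxygen bond breaks; the members are steps that start from two molecules, all from a public data set and recomputed here. In the steps of one class the same bonds change and the same ones share an atom; the members have at most 10 non-hydrogen atoms. On its other side O9 is bonded to a carbon that bears a hydroxy group and a double bond to a terminal methylene group; the whole of `C=C(O)[O:9][CH2:5]N` is an open chain. The partner `C[CH3:7]` is ethane, and its reacting carbon C7 bears a methyl group, two hydrogens and the reacting hydrogen H7. Neither molecule has a formal charge as drawn. In the step C5-O9 breaks, which parts the aminomethyl unit from the oxygen, and C7-H7 breaks on the ethane side. O9-H7 forms and C5-C7 forms, each between atoms that start in different molecules. At the saddle point C5, O9, H7 and C7 form a ring of four atoms. New in `C=C(O)[OH:9]` is a second hydroxy group on the alkene carbon, with the former H7 on O9; new in `C[CH2:7][CH2:5]N` is a chain of three carbons that ends in the amino group, with C7 on C5. Electronic energies in the gas phase, barriers from the separated molecules; both levels on geometries from B3LYP-D3(BJ)/def2-SVP. At B3LYP-D3(BJ)/def2-SVP this step's barrier is 60.2 kcal/mol, at ωB97M-V/def2-TZVP 66.5 kcal/mol: a move by +6.3 kcal/mol. The 72 steps of its class computed alike show +6.3 kcal/mol in the median for that change, eight of ten between +4.5 kcal/mol and +8.4 kcal/mol: this step lies inside that span. For a next step computed alike expect the barrier at ωB97M-V/def2-TZVP within 2.1 kcal/mol of its barrier at B3LYP-D3(BJ)/def2-SVP plus the class's median: eight of ten or more of the counted steps lay inside. Taken as it is, this step's barrier at B3LYP-D3(BJ)/def2-SVP misses the one at ωB97M-V/def2-TZVP by 6.3 kcal/mol; the class's median added gives a sum of 66.5 kcal/mol, 0.0 kcal/mol away: within the allowance. This step belongs to the 72 steps counted.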